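Substituents mark three of the four carbons that take part at the ends of the two reacting double-bond systems in the reaction as drawn, `CO/[CH:7]=[CH:2]/[CH:9]=[CH2:6].N#C/[CH:3]=[CH:5]/Cl>>CO[C@@H:7]1[CH:2]=[CH:9][CH2:6][C@@H:5](Cl)[C@@H:3]1C#N`.

The step drawn here, read from left to right, is a Diels-Alder reaction.

The diene `[CH2:6]=[CH:9]/[CH:2]=[CH:7]/OC` is an unbranched chain of four carbons, C7, C2, C9 and C6, with a methoxy group on the terminal carbon C7, while the opposite terminus, C6, is a methylene end. The dienophile `N#C/[CH:3]=[CH:5]/Cl` bears a cyano group on C3 and a chlorine atom on C5, and these two groups are drawn trans across the double bond. The product `CO[C@@H:7]1[CH:2]=[CH:9][CH2:6][C@@H:5](Cl)[C@@H:3]1C#N` is a cyclohexene, a six-membered ring of carbon atoms. Two new carbon-carbon single bonds appear in it: C6-C5 forms, and C7-C3 forms. Each of the three double bonds of the reactants is gone: C2-C7 drops to a single bond, C6-C9 drops to a single bond, and C5-C3 drops to a single bond. C9-C2 rises to a double bond and is the one double bond of the ring. The drawing assigns a defined configuration to each of the three substituted ring carbons, C7, C3 and C5.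

Electronic energies in the gas phase are used throughout; only the level of the energy changes: the geometries are those of B3LYP-D3(BJ)/def2-SVP; each reaction energy is taken between the separate, relaxed molecules of the two sides. From B3LYP/def2-SVP to B3LYP-D3(BJ)/def2-SVP this step's reaction energy goes from -30.3 kcal/mol to -40.3 kcal/mol: the reaction energy shifts by -10.0 kcal/mol. In this class, with 4,069 steps counted, the same change of level shifts the reaction energy by -9.3 kcal/mol in the median, by -11.3 kcal/mol to -7.7 kcal/mol in eight of ten; this step is among those counted and lies inside that span. Given a further step of the class, take 9.3 kcal/mol off its reaction energy at B3LYP/def2-SVP to estimate the one at B3LYP-D3(BJ)/def2-SVP, allowing 2.0 kcal/mol (how far the span above reaches from its median); it is the shift's spread that the margin measures: how near either level comes to the true value is another matter. This step by the rule: -30.3 kcal/mol less 9.3 kcal/mol comes to -39.6 kcal/mol; the value computed at B3LYP-D3(BJ)/def2-SVP is -40.3 kcal/mol, 0.7 kcal/mol away, inside the margin.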